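What do we mean by "the barrier" of this reaction, when one saddle point can be quoted as several different numbers?

Let us begin with the drawing, `C/[CH:1]=[CH:6]/[CH:5]=[CH:2]/Cl.Fc1ccccc1C[CH:9]=[O:4]>>C[C@H:1]1[CH:6]=[CH:5][C@@H:2](Cl)[O:4][C@H:9]1Cc1ccccc1F`. C1 carries a methyl group and C2 carries a chlorine, so these two groups sit at the ends of the chain C1, C6, C5, C2. C9 is the aldehyde carbon, double-bonded to O4, and it bears a benzyl group with fluorine on its ring. Two bonds form, C1-C9 and C2-O4, and a six-membered ring closes. C6-C5 rises to a double bond, while C1-C6, C5-C2 and C9-O4 each drop to a single bond.

As drawn, from left to right, this step is a hetero-Diels-Alder reaction of a diene with a heterodienophile.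

Before any number, consider what the structures suggested to a forecaster. The forecaster reasoned that the carbon-oxygen pi bond is strong. It reasoned that the orbital match with the diene is poor. The barrier should then lie somewhat above that of a carbon-carbon partner. As for the energy of the whole step, trading two pi bonds for two sigma bonds should release energy. The forecaster thought the strong carbonyl pi bond would make that release smaller than in an all-carbon case.

Here is our convention: unless the sentence names something else, read every energy as electronic energy at ωB97M-V/def2-TZVP on geometries from B3LYP-D3(BJ)/def2-SVP in the gas phase and every barrier as measured from the separated molecules. On that footing the calculation arrives at a 24.7 kcal/mol barrier at ωB97M-V/def2-TZVP//B3LYP-D3(BJ)/def2-SVP in the gas phase, in electronic energy, above the separated molecules.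

The blind forecast of 27.0 kcal/mol for the barrier in electronic energy above the separated molecules at ωB97M-V/def2-TZVP//B3LYP-D3(BJ)/def2-SVP in the gas phase lies 2.3 kcal/mol over the calculated value.

Now we can go through the kinds of energy one at a time. Next in line comes a 26.9 kcal/mol barrier at ωB97M-V/def2-TZVP//B3LYP-D3(BJ)/def2-SVP in the gas phase, in electronic energy with zero-point energy, above the separated molecules. Enthalpy brings a 26.0 kcal/mol barrier at ωB97M-V/def2-TZVP//B3LYP-D3(BJ)/def2-SVP in the gas phase, in enthalpy, above the separated molecules. The harmonic free energy comes out as a 40.4 kcal/mol barrier at ωB97M-V/def2-TZVP//B3LYP-D3(BJ)/def2-SVP in the gas phase, in free energy (harmonic, 1 atm), above the separated molecules. A change of standard state yields a 38.5 kcal/mol barrier at ωB97M-V/def2-TZVP//B3LYP-D3(BJ)/def2-SVP in the gas phase, in free energy (harmonic, 1 M), above the separated molecules.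

The treatment of low modes after Grimme gives each vibration an entropy between that of a harmonic oscillator and that of a free rotor, closer to the rotor the softer the vibration, while zero-point energy and enthalpy stay harmonic. With it, the calculation reaches a 41.5 kcal/mol barrier at ωB97M-V/def2-TZVP//B3LYP-D3(BJ)/def2-SVP in the gas phase, in free energy (low modes after Grimme, 1 atm), above the separated molecules. The other standard state then brings a 39.6 kcal/mol barrier at ωB97M-V/def2-TZVP//B3LYP-D3(BJ)/def2-SVP in the gas phase, in free energy (low modes after Grimme, 1 M), above the separated molecules.

There remains the question of where the count starts. Counted from the complex of the two partners the barrier in electronic energy at B3LYP-D3(BJ)/def2-SVP in the gas phase is 5.8 kcal/mol higher than counted from the separated molecules. The depth of the complex is no sharp number here: in a double-zeta basis close partners borrow each other's basis functions, and that lowers both the complex and the transition state by a few kcal/mol against the separated molecules.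

The calculation also shows a 27.7 kcal/mol barrier at ωB97M-V/def2-TZVP//B3LYP-D3(BJ)/def2-SVP in the gas phase, in electronic energy, above the complex of the two partners. The low-mode treatment comes to a 31.4 kcal/mol barrier at ωB97M-V/def2-TZVP//B3LYP-D3(BJ)/def2-SVP in the gas phase, in free energy (low modes after Grimme, 1 M), above the complex of the two partners.

Last, we turn to where the step leads. The step has a reaction energy of -27.9 kcal/mol at ωB97M-V/def2-TZVP//B3LYP-D3(BJ)/def2-SVP in the gas phase, in electronic energy, between the separate, relaxed molecules of the two sides. Its path has a reaction energy of -24.9 kcal/mol at ωB97M-V/def2-TZVP//B3LYP-D3(BJ)/def2-SVP in the gas phase, in electronic energy, between the minima at the two ends of the path. The geometry method shows a reaction energy of -23.1 kcal/mol at B3LYP-D3(BJ)/def2-SVP in the gas phase, in electronic energy, between the minima at the two ends of the path. The blind forecast of -15.0 kcal/mol for the reaction energy in electronic energy between the separate, relaxed molecules of the two sides at ωB97M-V/def2-TZVP//B3LYP-D3(BJ)/def2-SVP in the gas phase lies 12.9 kcal/mol over the calculated value. The path computed for this step runs through the endo saddle point, though the exo one is lower in energy.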